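Which bonds change in this step, `O=c1o[cH:7][cH:2][cH:6][c:5]1Cl.CC(=O)[C:9]#[CH:8]>>CC(=O)[C:9]1=[CH:8][C@@:5]2(Cl)C(=O)O[C@@H:7]1[CH:2]=[CH:6]2`?

Let us start with the groups at the reacting atoms, as drawn. In `O=c1o[cH:7][cH:2][cH:6][c:5]1Cl`, a six-membered ring holding one oxygen, C5 carries a chlorine atom and stands next to the ring's carbonyl carbon, while C7 carries a hydrogen and stands next to the ring oxygen. In `[CH:8]#[C:9]C(C)=O`, C9 carries an acetyl group and C8, the other end of the triple bond, carries a hydrogen.

The step drawn here, read from left to right, is a Diels-Alder reaction of a 2-pyrone with an alkyne.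

The product `CC(=O)[C:9]1=[CH:8][C@:5]2(Cl)[CH:6]=[CH:2][C@H:7]1OC2=O` holds both starting molecules in one. Two bonds are new: C5-C8 forms, joining the chlorine-bearing carbon to the hydrogen-bearing alkyne end, and C7-C9 forms, joining the carbon beside the ring oxygen to the acetyl-bearing alkyne carbon. No bond between two atoms is gone outright. C8-C9, a triple bond on the left, is a double bond on the right. In the old ring, C5-C6 and C2-C7 drop to single bonds, and C6-C2 rises to a double bond. C5 now bears chlorine, the carbonyl carbon, C6 and C8; C7 bears hydrogen, the ring oxygen, C2 and C9. Three bridges of two atoms each link C5 and C7: C8 with C9, C6 with C2, and the carbonyl carbon with the ring oxygen.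

Each reaction energy is taken between the separate, relaxed molecules of the two sides; all energies are electronic energies in the gas phase; the geometries come from B3LYP-D3(BJ)/def2-SVP and stay the same at both levels. At B3LYP-D3(BJ)/def2-SVP this step's reaction energy is -41.7 kcal/mol; at ωB97M-V/def2-TZVP it is -43.8 kcal/mol; the shift is -2.1 kcal/mol. For this class (389 counted steps), the shift has a median of -2.1 kcal/mol, eight of ten from -3.2 kcal/mol to -1.2 kcal/mol; among those counted, this step lies inside that span. Given a further step of the class, its reaction energy at B3LYP-D3(BJ)/def2-SVP less 2.1 kcal/mol stands for the one at ωB97M-V/def2-TZVP, with a margin of 1.1 kcal/mol (how far the span above reaches from its median); it is the shift's spread that the margin measures: how near either level comes to the true value is another matter. Worked on this step, -41.7 kcal/mol less 2.1 kcal/mol makes -43.8 kcal/mol: the value at ωB97M-V/def2-TZVP, to the tenth.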